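`O=C1CC[N+:8](=[CH2:5])[N-:9]1.C[C:3]#[C:1]c1c(F)c(F)c(F)c(F)c1F`

The five-membered ring `[CH2:5]=[N+:8]1CCC(=O)[N-:9]1` carries a methylene end, C5, on N8, and the anionic N9 stands next to the carbonyl group. Its two partners are alkynes with a methyl group on C3, and they differ in the group on C1: pentafluorophenyl in `CC#Cc1c(F)c(F)c(F)c(F)c1F`, cyanomethyl in `CC#CCC#N`. The reaction as drawn is `O=C1CC[N+:8](=[CH2:5])[N-:9]1.C[C:3]#[C:1]c1c(F)c(F)c(F)c(F)c1F>>C[C:3]1=[C:1](c2c(F)c(F)c(F)c(F)c2F)[CH2:5][N:8]2CCC(=O)[N:9]21`. In it C5-C1 forms, and N9-C3 forms in the same step. The varied group therefore sits directly on an atom that gains a bond. In one member a ring carbon is bonded to C1; in the other a saturated carbon stands between C1 and the cyano group.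

The forecaster reasoned that the barrier would hang mainly on the level of the alkyne's empty orbital. The forecaster reasoned that the cyanomethyl group would act by induction alone and that the orbital would stay near that of a simple dialkyl alkyne. The forecaster reasoned that the five fluorines would make the conjugated ring strongly electron-poor and that the ring would pull that orbital down. The forecaster expected the pentafluorophenyl member to have the lower barrier and gave a size for the gap.

Unless something else is named, barriers are counted from the complex of the two partners and given in electronic energy, in the gas phase, at ωB97M-V/def2-TZVP//B3LYP-D3(BJ)/def2-SVP. The blind forecast that the pentafluorophenyl member would have the lower barrier holds: the barrier in electronic energy above the complex of the two partners at ωB97M-V/def2-TZVP//B3LYP-D3(BJ)/def2-SVP in the gas phase for the pentafluorophenyl member, 17.5 kcal/mol, is lower than that for the cyanomethyl member, 19.3 kcal/mol. The blind forecast of 3.0 kcal/mol for the gap by which the pentafluorophenyl member would lie below the other, both barriers taken in electronic energy above the complex of the two partners at ωB97M-V/def2-TZVP//B3LYP-D3(BJ)/def2-SVP in the gas phase, came out 1.2 kcal/mol too large, which counts as a hit. Between the two members, the barrier in electronic energy above the complex of the two partners at ωB97M-V/def2-TZVP//B3LYP-D3(BJ)/def2-SVP in the gas phase of the cyanomethyl member lies 1.8 kcal/mol above that of the pentafluorophenyl member.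

Next come the transition states themselves. Charges are IAO charges and bond orders are Wiberg bond orders in the IAO basis, at B3LYP-D3(BJ)/def2-SVP. Along the path, the transition state is early in both members. For the forming bonds C5-C1 and N9-C3 and the atoms they join, the two members are about the same in the mean share of their change in bond order that the two forming bonds have made, the charge on C5, the charge on N9 and the charge on C1, all at the transition state. How evenly do the two bonds change? The synchronicity at the transition state of the pentafluorophenyl member, 0.89, is larger than that at the transition state of the cyanomethyl member, 0.76. The atom next to the varied position is C3, the methyl-bearing end of the triple bond, and at that atom the charge on C3 at the transition state of the pentafluorophenyl member, 0.06 e, is more positive than that at the transition state of the cyanomethyl member, 0.03 e.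

The step ends in the bicyclic products `CC1=C(c2c(F)c(F)c(F)c(F)c2F)CN2CCC(=O)N12` and `CC1=C(CC#N)CN2CCC(=O)N12`. For these two ends of the path, the reaction energy in electronic energy between the minima at the two ends of the path at ωB97M-V/def2-TZVP//B3LYP-D3(BJ)/def2-SVP in the gas phase for the pentafluorophenyl member, -50.7 kcal/mol, and that for the cyanomethyl member, -50.0 kcal/mol, are about the same. A second pair of barriers closes the comparison. The pentafluorophenyl member has a 16.2 kcal/mol barrier in electronic energy above the complex of the two partners at B3LYP-D3(BJ)/def2-SVP in the gas phase for the pentafluorophenyl member. The cyanomethyl member has a 16.8 kcal/mol barrier in electronic energy above the complex of the two partners at B3LYP-D3(BJ)/def2-SVP in the gas phase for the cyanomethyl member.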